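`CC(C)/[CH:9]=[S+:4]/[O-:6].Brc1ccc([CH:7]=[CH2:5])cc1>>CC(C)[C@@H:9]1[S:4][O:6][CH2:5][C@H:7]1c1ccc(Br)cc1`

`CC(C)/[CH:9]=[S+:4]/[O-:6].C1CC([CH:7]=[CH2:5])C1>>CC(C)[C@H:9]1[S:4][O:6][CH2:5][C@@H:7]1C1CCC1`

As drawn, from left to right, either reaction is a 1,3-dipolar cycloaddition of a sulfine (a thiocarbonyl oxide) to an alkene.

Both reactions start from the same sulfine. Its carbon C9 carries an isopropyl group and one hydrogen and is double-bonded to S4, and S4 holds O6; the plus charge is drawn on S4 and the minus charge on O6. The alkene partner has the same working end in both reactions: a terminal methylene carbon, C5, double-bonded to C7, which carries one hydrogen and the group that differs. Two new bonds form in each reaction. C9-C7 closes between the sulfine carbon and the substituted alkene carbon, and O6-C5 closes between the sulfine oxygen and the methylene end. C9-S4 drops to a single bond, and so does C7-C5. No bond is drawn as breaking outright, and the products carry no formal charges.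

The one change is the group on C7, an atom that gains a bond. In the 4-bromophenyl member it is a benzene ring joined to C7 through one ring carbon, with bromine on the opposite ring carbon. In the cyclobutyl member it is a saturated four-membered carbon ring, also joined to C7 through one ring carbon. Each product is a five-membered ring running C9, S4, O6, C5, C7, with sulfur and oxygen bonded to each other. The isopropyl group stays on C9, and the varied group stays on C7.

The zero of both barriers is the separated molecules; no structure is optimised anew in the solvent model: the geometries are the gas-phase ones; the numbers compared are electronic energies at B3LYP-D3(BJ)/def2-SVP; gaps of 1.0 kcal/mol or less are left uncalled.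

For the 4-bromophenyl member the barrier in the gas phase is 7.5 kcal/mol, for the cyclobutyl member it is 11.1 kcal/mol: the two lie 3.6 kcal/mol apart, and the 4-bromophenyl member has the lower barrier.

The 4-bromophenyl member's barrier stands at 9.0 kcal/mol and the cyclobutyl member's at 12.1 kcal/mol in a conductor-like polarizable continuum model of toluene; between the two lies a gap of 3.1 kcal/mol, the 4-bromophenyl member being the lower.

Between the gas phase and the conductor-like model of toluene the two barriers move by +1.5 kcal/mol (the 4-bromophenyl member) and +1.0 kcal/mol (the cyclobutyl member); the gap, the cyclobutyl member's barrier less the 4-bromophenyl member's, goes from +3.6 kcal/mol to +3.1 kcal/mol: a move of 0.5 kcal/mol.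

With 436 pairs of 356 reactions of this class counted, barriers move by 1.2 kcal/mol in the median, gaps by 0.3 kcal/mol, each taken without its sign; in eight of ten pairs the gap moves by 0.6 kcal/mol at most; of the 297 pairs whose gap is called in the gas phase, the order in the conductor-like model of toluene is the same in 272, the reverse in none and too close to call in 25; this pair is one of those counted.

Where a further pair of the class comes in, take the gap in the gas phase as the estimate of the gap in the conductor-like model of toluene, usually to within 0.6 kcal/mol; against a gap's 0.3 kcal/mol, a barrier's own median move is 1.2 kcal/mol: twice as much or more; how true the continuum model is lies outside these numbers.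

Worked on this pair: a move of 0.5 kcal/mol, within the allowance of 0.6 kcal/mol; and the order stands: the lower barrier is the 4-bromophenyl member's in the gas phase and in the conductor-like model of toluene.

How often such an estimate holds was counted on some computed cases of the class; for further cases it may hold less often.

The members are compared by their exo transition states, and the endo ones are left out. A basis as small as def2-SVP describes oxidised sulfur poorly. With the geometries unchanged, a better level, ωB97M-V/def2-TZVP, gives gas-phase barriers of 18.8 kcal/mol for the 4-bromophenyl member and 22.2 kcal/mol for the cyclobutyl member.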